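Which bonds have to be made and which broken between the labelled atoms of `COc1ccc([C:3]#[N+:2][CH2-:4])cc1.CS[C:9]#[CH:5]>>COc1ccc([C:3]2=[N:2][CH2:4][C:9](SC)=[CH:5]2)cc1`?

As drawn, from left to right, this step is a 1,3-dipolar cycloaddition of a nitrile ylide to an alkyne.

Two bonds form, C3-C5 and C4-C9, and each links one partner to the other. No bond breaks as drawn: every atom of both partners reappears in the single product. C5-C9, the triple bond of the alkyne, drops to a double bond.

What is the ylide partner? `COc1ccc([C:3]#[N+:2][CH2-:4])cc1` has a chain of three reacting atoms, C3, N2 and C4. A triple bond joins C3 to N2, and a single bond joins N2 to C4. N2 bears the formal positive charge and C4 the formal negative charge. C4 is a methylene end with two hydrogens.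

What is the alkyne partner? `CS[C:9]#[CH:5]` is an alkyne with a triple bond at the end of the molecule. C5 carries one hydrogen. C9 carries a sulfur atom, and that sulfur carries a methyl group.

Which groups sit on the remaining reacting atom? C3 carries a benzene ring, and that ring has a methoxy group para to C3. N2 carries no group of its own: its only neighbours are C3 and C4.

Which end meets which? C3, the ylide carbon with the aryl group, joins C5, the alkyne carbon with the hydrogen. C4, the methylene end, joins C9, the alkyne carbon with the sulfur.

What does the product look like? `COc1ccc([C:3]2=[N:2][CH2:4][C:9](SC)=[CH:5]2)cc1` holds a five-membered ring of one nitrogen and four carbons. Going round it from C3, the atoms are N2, C4, C9 and C5, and then C3 again. The ring has two double bonds as drawn, one between C3 and N2 and one between C5 and C9. C4 is a methylene group between N2 and C9. The aryl group stays on C3, the hydrogen on C5 and the sulfur with its methyl group on C9. The product carries no formal charge.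

Energies are electronic, at B3LYP-D3(BJ)/def2-SVP in the gas phase, counted from the complex of the two partners; how far a bond has come means the share made of its change in Wiberg bond order between the path's two ends. This step's barrier is 5.7 kcal/mol and its reaction energy -92.8 kcal/mol. At the saddle point C3-C5 measures 2.39 Å (bond order 0.22) and C4-C9 measures 2.65 Å (bond order 0.16). The 46 steps of its class, computed alike, have a median of 16% for how far the two forming bonds have come at the saddle point, and eight of ten lie between 14% and 20%; here it is 17% on the mean: this step lies inside that span. Of these steps the half with a reaction energy of -91.5 kcal/mol or under has its saddle points at a median of 16%, the other half at 17%: within a point of each other: in this class the two halves do not part; this step is of the more downhill half. Beside two other classes computed alike, from the most downhill on, each with its median reaction energy and the median of how far the bonds have come at its saddle points: this step's class, 46 steps: -91.5 kcal/mol, 16%; a transfer of two hydrogens from formic acid to an imine, drawn as one step, 37 steps: -17.3 kcal/mol, 50%; a [2+2] cycloreversion of a beta-lactam to an alkene and an isocyanate, 34 steps: +13.8 kcal/mol, 66%. In this step's class the bonds have come within 4 points of the class's median in eight of ten or more of the steps: so much to allow for on a next step of the class.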